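A: Here is the step as drawn: `C(C[N:8]1CC[C@]2(OC)[C@H]([C@@H](C(=C(O2)N)C#N)c2ccc(Cl)cc2)C1)C.[CH2:4](C=C)[Br:5]>>C=C[CH2:4][N@+:8]1(CCC)CC[C@@]2(OC)OC(N)=C(C#N)[C@@H](c3ccc(Cl)cc3)[C@@H]2C1.[Br-:5]`. On seeing these structures, the forecaster reasoned that N8 would attack C4 from the back and that the bromide would leave from the opposite side.

B: As drawn, the step is a substitution of halide by a tertiary amine. What did it make of the two changing bonds?

A: The forecaster reasoned that nothing would stabilise the growing separation of charge. It expected a strongly polar transition state, with C4-Br5 well stretched and N8-C4 substantially formed.

B: On what grounds for each bond?

A: Bromide should be a good leaving group, so C4-Br5 should extend clearly beyond its normal length. The forecaster thought N8-C4 would stay longer than a finished ammonium bond. It would also be somewhat longer than with a poorer leaving group.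

B: And the height of the barrier, from the structures alone?

A: The vinyl group next to C4 should help through overlap of its pi system with the flattening carbon. The propyl group and ring carbons on N8 should stabilise the developing positive charge. The forecaster thought attractions between the two molecules would also lower the apparent barrier. Against all this it judged the cost of separating charge to be large. It concluded that the barrier would be positive.

B: Now the calculation. What stands behind its numbers?

A: Both geometries and energies were taken from OrbMol v2, a neural network potential. The scale is gas-phase electronic energy, from the separate molecules, if nothing else is said.

B: How high is the step?

A: The calculated step has a barrier of 21.1 kcal/mol. The blind forecast of 14.0 kcal/mol for the barrier lies 7.1 kcal/mol under the calculated value. A single starting conformer lies behind the barrier.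

B: How far have the two bonds changed at the transition state?

A: GFN2-xTB supplied the Wiberg bond orders and the charges. The transition state carries a bond order of 0.36 for N8-C4 at the transition state and a bond order of 0.44 for C4-Br5.

B: And the charge on each reactant?

A: The substrate has given up charge at the transition state, and the allyl bromide has taken up charge at the saddle point.

B: Now the lengths, beginning with the bond that breaks.

A: The reactant side shows a C4-Br5 separation of 1.96 Å at the path's start, and the saddle point shows C4-Br5 of length 2.57 Å at the transition state. The forecast of 2.55 Å for C4-Br5 is 0.02 Å shorter than the calculated value.

B: And the bond that forms?

A: The product side shows N8-C4 of length 1.52 Å at the product end of the path, and the saddle point shows N8-C4 at 1.97 Å in the transition structure. The guess of 2.05 Å for N8-C4 is 0.08 Å longer than the calculated value. The potential was trained to match ωB97M-V in def2-TZVPD.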